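Which bonds have to be made and broken in `C/[N:4]=[CH:7]/[O:8][C:6](=O)c1ccoc1>>C[N:4]([CH:7]=[O:8])[C:6](=O)c1ccoc1`? You have to make N4-C6, and you have to break O8-C6. As drawn, from left to right, this step is a Mumm rearrangement.

What do you have on the left? It is a molecule whose open-chain part has three heteroatom-linked carbons to keep apart: the methyl carbon on N4, then C7, and then C6. N4 is joined to C7 by a double bond, C7 carries one hydrogen and O8, and O8 links C7 to C6. What sits on C6? It carries a doubly bonded oxygen and a furan ring, a five-membered ring of four carbons and one oxygen, so C6 is a carbonyl carbon on both sides of the arrow.

And on the right? You have an imide, with the two carbonyl carbons C6 and C7 both on N4. The acyl group around C6 has a new partner: O8 on the left, N4 on the right.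

What becomes of the bonds at C7? C7-N4 drops to a single bond. C7-O8 rises to a double bond, which makes C7 a formyl carbon, with O8 as its carbonyl oxygen.

For both reaction energies the reactant side's energy is taken off the product side's: a difference between the reactant and the product, each at its lowest located minimum; everything here is at B3LYP-D3(BJ)/def2-SVP in the gas phase, the geometries and harmonic frequencies too; the class is one in which one molecule becomes another. The correction of this step is +1.0 kcal/mol: its reaction energy is -19.8 kcal/mol in electronic energy and -18.8 kcal/mol with zero-point energy. The correction is a change in zero-point energy, the energy that every vibration keeps even at absolute zero: as many molecules leave as entered, and what changes is how stiff the vibrations are. Across all classes, over 14,077 computed steps in which one molecule becomes another (none larger than 26 non-hydrogen atoms), the corrections have their median at 0.0 kcal/mol; -0.9 kcal/mol to +1.8 kcal/mol holds four in five; for any such step of a class not counted here the electronic reaction energy stands as the estimate; margin 1.8 kcal/mol. Set apart as this class, 147 counted steps show a median correction of +0.9 kcal/mol, with +0.4 kcal/mol to +1.1 kcal/mol for four in five; this step's own correction lies inside that range. The class's rule gives a further step's reaction energy with zero-point energy as its electronic reaction energy plus 0.9 kcal/mol, give or take 0.5 kcal/mol, that range's farthest reach from its median; the margins told here describe the correction's spread, not the reaction energy's accuracy. This step by the coarser rule: -19.8 kcal/mol unchanged, against -18.8 kcal/mol from the calculation, a gap of 1.0 kcal/mol, inside that rule's margin of 1.8 kcal/mol. The class's rule, worked likewise: -19.8 kcal/mol plus 0.9 kcal/mol gives -18.9 kcal/mol, 0.1 kcal/mol from the computed -18.8 kcal/mol, inside the class's margin of 0.5 kcal/mol; of the two the class's rule lands nearer.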